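`COC(=O)[C:5](C#N)=[N+:1]=[N-:8].O=C[CH:3]=[CH2:7]`

The diazo carbon C5 of `COC(=O)[C:5](C#N)=[N+:1]=[N-:8]` bears a methyl ester group and a cyano group. Next to C5 stands N1, the central nitrogen of the diazo unit, with a formal positive charge, and N8 at the end of that unit carries a formal negative charge. In `O=C[CH:3]=[CH2:7]` the alkene carbon C3 bears a formyl group and one hydrogen, whereas the other alkene carbon, C7, is a methylene end with two hydrogens. The reaction as drawn is `COC(=O)[C:5](C#N)=[N+:1]=[N-:8].O=C[CH:3]=[CH2:7]>>COC(=O)[C@@:5]1(C#N)[N:1]=[N:8][C@H:3](C=O)[CH2:7]1`. As drawn, from left to right, this step is a 1,3-dipolar cycloaddition of a diazo compound to an alkene. The three atoms C5, N1 and N8 of the diazo compound meet the two alkene carbons C3 and C7. Two new bonds form, and each joins one molecule to the other: C5-C7 links the carbon holding the ester and cyano groups to the methylene end, and N8-C3 links the end nitrogen to the carbon holding the formyl group. C5-N1 drops to a single bond, and C7-C3 drops to a single bond as well. N1-N8 is drawn as a double bond on both sides of the arrow. The ester, cyano and formyl groups take no part in the bond changes as drawn. The product `COC(=O)[C@:5]1(C#N)[CH2:7][C@@H:3](C=O)[N:8]=[N:1]1` is a neutral ring of five atoms, C5, N1, N8, C3 and C7, with both formal charges gone. In it C5 bears the ester and cyano groups and no hydrogen, C3 bears the formyl group and one hydrogen, and both carbons are stereocentres with the configurations drawn. The geometries come from B3LYP-D3(BJ)/def2-SVP; the barriers, electronic energies in the gas phase, count from the separated molecules. This step's barrier is 22.0 kcal/mol at B3LYP/def2-SVP and 14.1 kcal/mol at B3LYP-D3(BJ)/def2-SVP: it moves by -7.9 kcal/mol. For that change the class's median is -8.4 kcal/mol over 633 steps computed alike; eight of ten lie between -10.2 kcal/mol and -6.8 kcal/mol; this step lies inside that span. For a next step of this class computed alike: add the class's median to the barrier at B3LYP/def2-SVP and allow for 1.8 kcal/mol: so near the sum came to the barrier at B3LYP-D3(BJ)/def2-SVP in eight of ten or more of these steps. On this step itself 22.0 kcal/mol with the median added gives 13.6 kcal/mol, 0.5 kcal/mol from the 14.1 kcal/mol at B3LYP-D3(BJ)/def2-SVP: within that allowance.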